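Same skeleton twice, one group swapped. The 2-pyridyl member is `CO[C:8]([O:2][C@@H:7](c1ccccn1)[CH:9]=[CH2:5])=[CH2:6]` and the methylcarbamoyl member is `CNC(=O)[C@H:7]([CH:9]=[CH2:5])[O:2][C:8](OC)=[CH2:6]`. In both, O2 links C7 to C8. C8 carries the methoxy group and the methylene end C6; C7 carries a hydrogen, the group that varies, and C9, which is double-bonded to the methylene end C5. The 2-pyridyl ring or the methylcarbamoyl group sits directly on an atom that loses a bond. The reaction as drawn for the 2-pyridyl member: `CO[C:8]([O:2][C@@H:7](c1ccccn1)[CH:9]=[CH2:5])=[CH2:6]>>CO[C:8](=[O:2])[CH2:6][CH2:5]/[CH:9]=[CH:7]/c1ccccn1`. C6-C5 forms and O2-C7 breaks. C8-O2 rises to a double bond, C7-C9 rises to a double bond, C6-C8 drops to a single bond and C9-C5 drops to a single bond.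

The forecaster reasoned that positive character would collect on C7 as O2-C7 breaks. It thought the 2-pyridyl ring would spread that character through its pi system and stabilise C7-C9 by conjugation. The forecaster argued that the methylcarbamoyl group would pull electron density away from C7. It expected the 2-pyridyl member to have the lower barrier and guessed a size for the gap.

Energies are given in electronic energy at ωB97M-V/def2-TZVP//B3LYP-D3(BJ)/def2-SVP in the gas phase and a barrier is counted from the reactant at its lowest located minimum, unless something else is named. On the direction of the effect: the blind forecast that the 2-pyridyl member would have the lower barrier holds: the barrier in electronic energy above the reactant at its lowest located minimum at ωB97M-V/def2-TZVP//B3LYP-D3(BJ)/def2-SVP in the gas phase for the 2-pyridyl member, 24.7 kcal/mol, is lower than that for the methylcarbamoyl member, 26.9 kcal/mol. The blind forecast of 3.0 kcal/mol for the gap by which the 2-pyridyl member would lie below the other, both barriers taken in electronic energy above the reactant at its lowest located minimum at ωB97M-V/def2-TZVP//B3LYP-D3(BJ)/def2-SVP in the gas phase, came out 0.8 kcal/mol too large, which counts as a hit. In the calculation, the barrier in electronic energy above the reactant at its lowest located minimum at ωB97M-V/def2-TZVP//B3LYP-D3(BJ)/def2-SVP in the gas phase of the methylcarbamoyl member lies 2.2 kcal/mol above that of the 2-pyridyl member.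

Now each transition state. Charges are IAO charges and bond orders are Wiberg bond orders in the IAO basis, at B3LYP-D3(BJ)/def2-SVP. The reacting atoms of the 2-pyridyl member form a ring of six atoms, boat in shape. Those of the methylcarbamoyl member form such a boat as well, and its carbonyl group on C7 is s-cis, with its oxygen on the same side of its bond to C7 as the forming double bond C7-C9.

The varied group stands on C7. The bond to ask about is O2-C7, then C6-C5. O2-C7 is further along than C6-C5 at the transition state of the 2-pyridyl member, and O2-C7 is further along than C6-C5 at the transition state of the methylcarbamoyl member. Along the path, the transition state is early in both members. The two members are about the same in the mean share of their change in bond order that the two forming and breaking bonds have made, the charge on C6, the charge on O2, the charge on C5 and the synchronicity, all at the transition state. What differs sits on C7 itself: the charge on C7 at the transition state of the methylcarbamoyl member, -0.02 e, is more negative than that at the transition state of the 2-pyridyl member, 0.02 e.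

For the end of the path, the reaction energy in electronic energy between the reactant and the product, each at its lowest located minimum at ωB97M-V/def2-TZVP//B3LYP-D3(BJ)/def2-SVP in the gas phase for the 2-pyridyl member, -38.5 kcal/mol, is lower than that for the methylcarbamoyl member, -37.0 kcal/mol. A second pair of barriers closes these notes: the barrier in electronic energy above the reactant at its lowest located minimum at B3LYP-D3(BJ)/def2-SVP in the gas phase for the 2-pyridyl member, 17.4 kcal/mol, is lower than that for the methylcarbamoyl member, 20.1 kcal/mol.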